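The question is what barrier each of the four cycloaddition paths open to one dipole and one alkene has, and what goes along with that barrier.

In the dipole `C/[CH:2]=[N+:1](/C)[O-:7]`, C2 carries a methyl group and a hydrogen and is doubly bonded to N1. N1 carries a methyl group and the positive charge, and O7 on N1 carries the negative charge. In the alkene `CO/[CH:6]=[CH:5]/C`, C6 carries a methoxy group, C5 carries a methyl group, and a double bond joins the two carbons.

Two bonds form on every path, and the reacting atoms form a ring of five atoms. The two paths with the methyl-bearing carbon at carbon form C2-C5 and O7-C6, as in `C/[CH:2]=[N+:1](/C)[O-:7].CO/[CH:6]=[CH:5]/C>>CO[C@@H:6]1[O:7][N:1](C)[C@H:2](C)[C@H:5]1C`. The two paths with the methyl-bearing carbon at oxygen form C2-C6 and O7-C5, as in `C/[CH:2]=[N+:1](/C)[O-:7].CO/[CH:6]=[CH:5]/C>>CO[C@H:6]1[C@@H:2](C)[N:1](C)[O:7][C@@H:5]1C`. C2-N1 drops to a single bond on all four paths, and C5-C6 drops to a single bond in the same step. Within each pair the new bonds are the same, and the two paths go by the names endo and exo, with the alkene's methyl group as the reference.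

From these structures the forecaster reasoned that the methoxy group would leave C6 as the electron-poor end of the double bond. The forecaster thought that O7 should bond to C6 and that C2 should bond to C5. The forecaster expected that both paths with the methyl-bearing carbon at carbon would lie clearly below both paths with it at oxygen. The forecaster argued that an endo methyl group would come near the methyl groups on N1 and C2 with nothing to reward it, but was mistaken about the one on C2, which in this dipole is trans to the one on N1 and lies on the exo side. On the forecaster's premise, exo should lie below endo in each pair.

For the energies, here the level is ωB97M-V/def2-TZVP//B3LYP-D3(BJ)/def2-SVP in the gas phase, energies are told in electronic energy and a barrier is measured from the separated molecules, save where something else is named. On the order of the four barriers, the blind forecast that the barriers would rise in the order the exo methyl-bearing carbon at carbon path, the endo methyl-bearing carbon at carbon path, the exo methyl-bearing carbon at oxygen path and the endo methyl-bearing carbon at oxygen path does not hold: in rising order of the barrier in electronic energy above the separated molecules at ωB97M-V/def2-TZVP//B3LYP-D3(BJ)/def2-SVP in the gas phase: the endo methyl-bearing carbon at carbon path, 14.9 kcal/mol; the exo methyl-bearing carbon at carbon path, 17.6 kcal/mol; the exo methyl-bearing carbon at oxygen path, 18.7 kcal/mol; the endo methyl-bearing carbon at oxygen path, 25.0 kcal/mol.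

Within the pair at carbon, the endo methyl-bearing carbon at carbon path is favoured over the exo methyl-bearing carbon at carbon path, of the paths computed. In the calculation, the barrier in electronic energy above the separated molecules at ωB97M-V/def2-TZVP//B3LYP-D3(BJ)/def2-SVP in the gas phase of the endo methyl-bearing carbon at carbon path lies 2.7 kcal/mol below that of the exo methyl-bearing carbon at carbon path. Set against the exo path at oxygen, the barrier in electronic energy above the separated molecules at ωB97M-V/def2-TZVP//B3LYP-D3(BJ)/def2-SVP in the gas phase of the endo methyl-bearing carbon at carbon path lies 3.8 kcal/mol below that of the exo methyl-bearing carbon at oxygen path. Set against the endo path at oxygen, the barrier in electronic energy above the separated molecules at ωB97M-V/def2-TZVP//B3LYP-D3(BJ)/def2-SVP in the gas phase of the endo methyl-bearing carbon at carbon path lies 10.1 kcal/mol below that of the endo methyl-bearing carbon at oxygen path.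

Now the transition states themselves. By bond order is meant the Wiberg bond order in the IAO basis, at B3LYP-D3(BJ)/def2-SVP.

Take the endo path at carbon: C2-C5 stands at 42% of its change in bond order at the transition state of the endo methyl-bearing carbon at carbon path, and O7-C6 stands at 30% of its change in bond order. That structure has a synchronicity of 0.83 at the transition state of the endo methyl-bearing carbon at carbon path, and the transition state of the endo methyl-bearing carbon at carbon path is early.

Take next the exo path at carbon: C2-C5 stands at 41% of its change in bond order at the transition state of the exo methyl-bearing carbon at carbon path, and O7-C6 stands at 32% of its change in bond order. That structure has a synchronicity of 0.87 at the transition state of the exo methyl-bearing carbon at carbon path, and the transition state of the exo methyl-bearing carbon at carbon path is early.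

On the endo path at oxygen the new bonds are the other two: C2-C6 stands at 44% of its change in bond order at the transition state of the endo methyl-bearing carbon at oxygen path, and O7-C5 stands at 41% of its change in bond order. That structure has a synchronicity of 0.97 at the transition state of the endo methyl-bearing carbon at oxygen path, and the transition state of the endo methyl-bearing carbon at oxygen path is central.

The exo path at oxygen makes the same two bonds: C2-C6 stands at 42% of its change in bond order at the transition state of the exo methyl-bearing carbon at oxygen path, and O7-C5 stands at 35% of its change in bond order. That structure has a synchronicity of 0.91 at the transition state of the exo methyl-bearing carbon at oxygen path, and the transition state of the exo methyl-bearing carbon at oxygen path is early.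

There remain the four ring products, each reached from the same dipole and alkene. For these rings, in rising order of the reaction energy in electronic energy between the separate, relaxed molecules of the two sides at ωB97M-V/def2-TZVP//B3LYP-D3(BJ)/def2-SVP in the gas phase: the endo methyl-bearing carbon at carbon path, -37.5 kcal/mol, and the exo methyl-bearing carbon at carbon path, -36.6 kcal/mol, about the same; the exo methyl-bearing carbon at oxygen path, -31.2 kcal/mol; the endo methyl-bearing carbon at oxygen path, -28.8 kcal/mol.

Does the reaction energy go along with the barrier here?

Among the four paths, in every pair that differs in both, the lower barrier in electronic energy above the separated molecules at ωB97M-V/def2-TZVP//B3LYP-D3(BJ)/def2-SVP in the gas phase goes with the lower reaction energy between the separate, relaxed molecules of the two sides; in one further pair the barrier differs though the reaction energy does not.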